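`C=C/[CH:8]=[N+:9](/C)[CH2-:2].C1CC1[C:6]#[CH:7]>>C=C[C@H:8]1[N:9](C)[CH2:2][C:6](C2CC2)=[CH:7]1`

`C[N+:9](=[CH2:8])[CH2-:2].C1CC1[C:6]#[CH:7]>>C[N:9]1[CH2:8][CH:7]=[C:6](C2CC2)[CH2:2]1`

The pair shown is made of two reactions of a single class: from left to right as drawn, a 1,3-dipolar cycloaddition of an azomethine ylide to an alkyne each time.

One group separates the two: C8 of the vinyl member carries a vinyl group, and at that spot C8 of the hydrogen member carries a hydrogen atom. On the left-hand side of each reaction stand two molecules. One is the ylide, with N9 bearing a methyl group, a formal positive charge and a double bond to C8, and with C2, a methylene end with a formal negative charge, attached to N9. The other is the alkyne, whose C6 carries a cyclopropyl group and whose C7 carries a hydrogen. On the right-hand side of each stands one neutral molecule with a ring of five atoms: N9, C2, C6, C7 and C8. It has two new bonds, C8-C7 and C2-C6. No bond is gone outright: C8-N9 drops to a single bond, C7-C6 drops to a double bond, and the formal charges on N9 and C2 are gone. The changed group sits on C8 itself on both sides, an atom whose bonds change: beside the C8-N9 double bond on the left, and on a ring carbon bonded to N9 and C7 on the right.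

The four numbers rest on the structures optimised at B3LYP-D3(BJ)/def2-SVP; both reaction energies are defined alike: the difference between the separate, relaxed molecules of the two sides, with the left-hand side subtracted; reaction energies are ranked with their signs, the more negative being the lower, and not ranked at 1.0 kcal/mol or less apart; gas phase and electronic energy are common to the four reaction energies.

The vinyl member's reaction energy at B3LYP-D3(BJ)/def2-SVP amounts to -76.4 kcal/mol, the hydrogen member's to -85.1 kcal/mol: a difference of 8.7 kcal/mol, and the hydrogen member lies lower.

The reaction energies at ωB97M-V/def2-TZVP are -81.6 kcal/mol (the vinyl member) and -86.5 kcal/mol (the hydrogen member); the difference comes to 4.9 kcal/mol, and the lower value belongs to the hydrogen member.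

Subtracting the vinyl member's reaction energy from the hydrogen member's gives the energy of a formal exchange: the hydrogen member's reaction forwards, the vinyl member's backwards.

The shifts from B3LYP-D3(BJ)/def2-SVP to ωB97M-V/def2-TZVP are -5.2 kcal/mol (the vinyl member) and -1.4 kcal/mol (the hydrogen member); the difference was -8.7 kcal/mol and becomes -4.9 kcal/mol: a change of 3.8 kcal/mol.

From 374 reactions of this class 545 pairs were formed and counted: one reaction energy shifts by 3.6 kcal/mol and a pair's difference by 0.8 kcal/mol (median sizes); in eight pairs out of ten the difference changes by 1.9 kcal/mol at most; 468 pairs can be ranked at B3LYP-D3(BJ)/def2-SVP, and at ωB97M-V/def2-TZVP the ranking is unchanged in 447, reversed in none and lost, as too close, in 21; this pair was itself counted.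

In the case of one more pair from this class, no correction is applied: the difference at B3LYP-D3(BJ)/def2-SVP is taken over at ωB97M-V/def2-TZVP, and eight times out of ten that misses by 1.9 kcal/mol or less; the ranking is kept in 447 of 468 ranked pairs; for a single reaction energy the median shift is 3.6 kcal/mol, two times the difference's 0.8 kcal/mol or more; whether either level is right in itself, these counts do not say.

The rule, applied to this pair, misses by 3.8 kcal/mol, outside the 1.9 kcal/mol allowed; at B3LYP-D3(BJ)/def2-SVP as at ωB97M-V/def2-TZVP, the lower reaction energy belongs to the hydrogen member.

How often such an estimate holds was counted on some computed cases of the class; for further cases it may hold less often.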